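`N#Cc1ccc([C@@H:6]2[CH:5]=[CH:3][CH2:1]2)cc1`

Four bonds matter in this reaction, C6-C1, C6-C5, C3-C1 and C5-C3: `N#Cc1ccc([C@@H:6]2[CH:5]=[CH:3][CH2:1]2)cc1>>N#Cc1ccc(/[CH:6]=[CH:5]/[CH:3]=[CH2:1])cc1`. The step drawn here, read from left to right, is an electrocyclic ring opening of a cyclobutene. Start with the starting material. On the left sits a four-carbon ring, with the atoms running C6, C5, C3, C1 and back to C6. C5 and C3 carry the ring's double bond, and each bears one hydrogen. C1 is the ring's methylene carbon, with its two hydrogens. C6 is the one substituted ring carbon: it bears one hydrogen and a benzene ring, and it is a stereocentre as drawn. That benzene ring carries a cyano group para to C6, and none of its bonds is on the list of those that change. Neither C5, C3 nor C1 carries any group beyond its hydrogens.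

Now the bookkeeping. No new connection between separate atoms has to be made here; what gets made is double-bond character in new places. C6-C1 breaks, and that is the one bond lost outright. C5-C3 drops to a single bond. C6-C5 rises to a double bond, and C3-C1 rises to a double bond. Nothing enters and nothing leaves, so the two molecules are isomers. What is new on the right is an open four-carbon chain with two double bonds, attached to the benzene ring at C6: C1 is now a terminal methylene, C6 bears its hydrogen and the benzene ring on a double bond drawn E, and the stereocentre is gone.

Barriers from the reactant at its lowest located minimum, in electronic energy, in the gas phase, on geometries optimised at B3LYP-D3(BJ)/def2-SVP. This step's barrier is 27.6 kcal/mol at B3LYP-D3(BJ)/def2-SVP and 31.8 kcal/mol at ωB97M-V/def2-TZVP: it moves by +4.2 kcal/mol. Among the 208 steps of its class computed alike the median move is +3.4 kcal/mol; between +1.7 kcal/mol and +4.7 kcal/mol lie eight of ten: this step lies inside that span. A next step of this class computed alike: its barrier at B3LYP-D3(BJ)/def2-SVP plus the class's median, give or take 1.7 kcal/mol, is what to expect at ωB97M-V/def2-TZVP: it held in eight of ten or more of these steps. On this step itself 27.6 kcal/mol with the median added gives 31.0 kcal/mol, 0.8 kcal/mol from the 31.8 kcal/mol at ωB97M-V/def2-TZVP: within that allowance.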